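`COC(OC)[C:6]#[N+:10][CH-:5]/[CH:7]=[CH:1]\[CH3:2]`

H2-C6 has to be made and H2-C2 has to be broken in `COC(OC)[C:6]#[N+:10][CH-:5]/[CH:7]=[CH:1]\[CH3:2]>>COC(OC)/[CH:6]=[N:10]/[CH:5]=[CH:7]\[CH:1]=[CH2:2]`. As drawn, from left to right, this step is a [1,6] shift of hydrogen from a methyl group, cis to the dipole on the far carbon of the vinyl group, to the nitrile carbon of a C-vinyl nitrile ylide, giving a 2-azatriene.

In the reactant, C2 is a methyl carbon on C1, and H2 is one of its three hydrogens. C1 is joined by a double bond to C7. C7 is joined to C5, which carries the formal negative charge, and C5 is joined to N10, which carries the formal positive charge. N10 is triply bonded to C6, and C6 bears the dimethoxymethyl group. Each of C1, C7 and C5 carries one hydrogen on both sides of the arrow.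

In the product, C6 holds the former H2 and is doubly bonded to N10, and N10 keeps its single bond to C5. The formal charges on C5 and N10 have no counterpart there: the product is drawn neutral throughout. C2 has become a methylene end. Reading the drawing along the chain, C2-C1 rises to a double bond, C1-C7 drops to a single bond, and C7-C5 rises to a double bond. H2 moves between the two ends of a chain of six atoms: C2, C1, C7, C5, N10 and C6.

The drawing fixes which bonds differ and says nothing on energies or on the place of the transition state. Those matters are open, and the calculation has to settle them one at a time.

Energies and bond orders now enter. Unless something else is named, an energy here is an electronic energy at B3LYP-D3(BJ)/def2-SVP in the gas phase and a barrier is counted from the minimum at the reactant end of the path. Bond orders are Wiberg bond orders in the IAO basis and charges are IAO charges. The path has a single stage.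

Where does H2 stand between C2 and C6 on the climb from the reactant end? Once 3% of the stretch of the path in which the bonds change lies behind, the electronic energy at B3LYP-D3(BJ)/def2-SVP in the gas phase has come to 6.7 kcal/mol above the minimum at the reactant end of the path; H2-C6 measures 2.06 Å (bond order 0.05), H2-C2 measures 1.11 Å (0.89).

Where on the way of H2 from C2 to C6 does the transition state lie? The transition state comes at 56% of the stretch of the path in which the bonds change. Judged by how far the bond changes have come at the transition state, 43% on average (under 40% early, over 60% late), the transition state is central; the per cent of the stretch says where it lies on the way, which is another measure.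

How high is that transition state? The calculation puts the climb at a 13.7 kcal/mol barrier in electronic energy above the minimum at the reactant end of the path at B3LYP-D3(BJ)/def2-SVP in the gas phase. Beside it stands a 16.1 kcal/mol barrier in electronic energy above the minimum at the reactant end of the path at ωB97M-V/def2-TZVP//B3LYP-D3(BJ)/def2-SVP in the gas phase.

Where does H2 stand between C2 and C6 on the product side of the transition state, and what is the energy there? Once 99% of the stretch of the path in which the bonds change lies behind, the electronic energy at B3LYP-D3(BJ)/def2-SVP in the gas phase has come to 2.2 kcal/mol below the minimum at the reactant end of the path; H2-C6 measures 1.10 Å (bond order 0.87), H2-C2 measures 2.00 Å (0.04). At 99% of that stretch the path is not yet at its end: the energy there lies 13.2 kcal/mol above the minimum at the product end of the path. For the whole step the calculation gives a -15.4 kcal/mol reaction energy in electronic energy between the minima at the two ends of the path at B3LYP-D3(BJ)/def2-SVP in the gas phase.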